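Start with the groups at the reacting atoms, as you can read them off the drawing. In `C/[N:1]=[CH:7]/[C:8](N)=O>>[H]/[C-:7]=[N+:1](\C)[C:8](N)=O`, N1 carries a methyl group, C7 carries one hydrogen, and C8 is the carbonyl carbon of a primary amide, with its oxygen and its amino group. In this step a carbon-nitrogen bond forms and a carbon-carbon bond breaks; the steps of its class, steps that start from one molecule, taken from two public data sets and computed anew, all share this pattern of bonds between the same elements. Membership goes by the changing bonds and by which of them share an atom, not by what else the molecule bears; the largest member has 10 non-hydrogen atoms.

What is the reactant `C/[N:1]=[CH:7]/[C:8](N)=O`? It is a neutral open chain of six non-hydrogen atoms: an imine with its double bond between N1 and C7, and with the amide group attached to the carbon end of that double bond through C8. Where does C8 stand relative to N1? Two bonds away, through C7. Which bonds change, then? C8-C7 breaks and C8-N1 forms in the same step, and the amide group passes from the carbon end of the imine to its nitrogen end. What is new in the product `[H]/[C-:7]=[N+:1](\C)[C:8](N)=O`? N1 now bears C8 and a formal positive charge, while C7 is left with its hydrogen and a formal negative charge. The product is an isomer of the reactant.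

Gas phase, electronic energies, barriers from the minimum at the reactant end of the path; the geometries come from B3LYP-D3(BJ)/def2-SVP. 73.5 kcal/mol at B3LYP-D3(BJ)/def2-SVP, 72.6 kcal/mol at ωB97M-V/def2-TZVP: this step's barrier moves by -0.9 kcal/mol between the two. That move has a median of -1.9 kcal/mol in its class (297 steps computed alike) and runs from -5.2 kcal/mol to +5.7 kcal/mol in eight of ten: this step lies inside that span. A median move of -1.9 kcal/mol is less than the scatter around it: the allowance counts for more than the median; for a next step computed alike expect the barrier at ωB97M-V/def2-TZVP within 7.6 kcal/mol of its barrier at B3LYP-D3(BJ)/def2-SVP plus the class's median: eight of ten or more of the counted steps lay inside. If nothing is added, this step's barrier at B3LYP-D3(BJ)/def2-SVP is 0.9 kcal/mol off the one at ωB97M-V/def2-TZVP; with the median added the sum reads 71.6 kcal/mol and misses by 1.0 kcal/mol: within the allowance; for this one step adding the median widens the miss. This step is one of the 297 steps counted.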